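`C[C@]1([N+](=O)[O-])C[C@H:7]2[CH:5]=[CH:3][C@@H:6]1[C:1](=O)[O:9]2`

The bonds to name are C6-C1 and C7-O9, in the step `C[C@]1([N+](=O)[O-])C[C@H:7]2[CH:5]=[CH:3][C@@H:6]1[C:1](=O)[O:9]2>>O=[C:1]=[O:9].C[C@]1([N+](=O)[O-])C[CH:7]=[CH:5][CH:3]=[CH:6]1`. Read across the arrow, both of them break, and C1 and O9 leave with the second oxygen on C1 as carbon dioxide. The drawing also asks for changes in the bonds that remain. C3-C5 drops to a single bond. C6-C3 rises to a double bond, C5-C7 rises to a double bond, and O9-C1 rises to a double bond. The six-membered carbon ring that bears the methyl and nitro groups on one atom remains in the product.

The step drawn here, read from left to right, is a retro-Diels-Alder loss of carbon dioxide from the bicyclic adduct of a 2-pyrone and an alkene.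

How high is the saddle point between these two ends? Which number deserves the name of the barrier, and from where is it counted? For the energies that now enter, barriers are counted from the reactant at its lowest located minimum; unless something else is named they are given in electronic energy, in the gas phase, at ωB97M-V/def2-TZVP//B3LYP-D3(BJ)/def2-SVP. On that footing, the loss of carbon dioxide faces a barrier of 37.9 kcal/mol in electronic energy above the reactant at its lowest located minimum at ωB97M-V/def2-TZVP//B3LYP-D3(BJ)/def2-SVP in the gas phase.

The next question concerns the kind of energy. With zero-point energy included, the saddle point stands at a barrier of 35.2 kcal/mol in electronic energy with zero-point energy above the reactant at its lowest located minimum at ωB97M-V/def2-TZVP//B3LYP-D3(BJ)/def2-SVP in the gas phase. The enthalpy count comes to a barrier of 35.6 kcal/mol in enthalpy above the reactant at its lowest located minimum at ωB97M-V/def2-TZVP//B3LYP-D3(BJ)/def2-SVP in the gas phase.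

The quantity that transition-state theory places in the exponent of a rate constant comes next.

Harmonic modes give a barrier of 34.7 kcal/mol in free energy (harmonic, 1 atm) above the reactant at its lowest located minimum at ωB97M-V/def2-TZVP//B3LYP-D3(BJ)/def2-SVP in the gas phase. With the low modes treated after Grimme, the calculation has a barrier of 34.8 kcal/mol in free energy (low modes after Grimme, 1 atm) above the reactant at its lowest located minimum at ωB97M-V/def2-TZVP//B3LYP-D3(BJ)/def2-SVP in the gas phase. The standard state is the remaining setting, and for harmonic modes the change of state gives a barrier of 34.7 kcal/mol in free energy (harmonic, 1 M) above the reactant at its lowest located minimum at ωB97M-V/def2-TZVP//B3LYP-D3(BJ)/def2-SVP in the gas phase. For the low modes after Grimme, the same change gives a barrier of 34.8 kcal/mol in free energy (low modes after Grimme, 1 M) above the reactant at its lowest located minimum at ωB97M-V/def2-TZVP//B3LYP-D3(BJ)/def2-SVP in the gas phase.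

What of the starting point? One molecule enters this step, and the minimum at the reactant end of the path is a starting point of its own. Counted from there, the saddle point stands at a barrier of 37.9 kcal/mol in electronic energy above the minimum at the reactant end of the path at ωB97M-V/def2-TZVP//B3LYP-D3(BJ)/def2-SVP in the gas phase.

Where does the step lead? The step has a reaction energy in electronic energy between the minima at the two ends of the path at B3LYP-D3(BJ)/def2-SVP in the gas phase that comes to -8.7 kcal/mol. The step also has a reaction energy in electronic energy between the minima at the two ends of the path at ωB97M-V/def2-TZVP//B3LYP-D3(BJ)/def2-SVP in the gas phase that comes to -5.0 kcal/mol.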